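Start with what the forecaster could see, and what it could not. It had the structures in front of it, the bonds that change, the level, the medium and the question, and it had no number from the calculation. You are in the same seat now. Here is the reaction as drawn: `C/[CH:5]=[CH:6]\[CH:2]=[CH2:8].FC(F)[CH:9]=[O:1]>>C[C@@H:5]1[CH:6]=[CH:2][CH2:8][C@@H:9](C(F)F)[O:1]1`.

As drawn, from left to right, this step is a hetero-Diels-Alder reaction of a diene with a heterodienophile.

Partner A is `[CH2:8]=[CH:2]/[CH:6]=[CH:5]\C`, which bears C2, C5, C6 and C8, and partner B is `[O:1]=[CH:9]C(F)F`, which bears O1 and C9. What can you read off these structures with no computing at all? Partner A is a chain of four carbons, C8, C2, C6 and C5, with the double bonds C8-C2 and C6-C5 joined through C2-C6. C5 carries a methyl group, and C8 is a bare methylene end. Partner B has a carbonyl, C9-O1, and C9 carries the difluoromethyl group. Two bonds form: C8-C9 and C5-O1. A six-membered ring closes, and O1 is one of its members. In the drawn product C2-C6 rises to a double bond, while C8-C2, C6-C5 and C9-O1 each drop to a single bond.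

Now think along with the forecaster. The forecaster reasoned that the difluoromethyl group would draw electron density out of the carbonyl and make C9 strongly electrophilic. It argued that the methyl group on C5 would be a weak donor and would place the largest occupied-orbital coefficient on the far terminus, C8. The main orbital interaction should therefore pair C8 with C9. The forecaster expected C8-C9 to be the better formed bond at the transition state, and it expected C5-O1 to stay the longer of the two. The forecaster judged that the fluorinated group would help and that the methyl group held cis to the inner carbon would cost something in reaching the reactive shape. It guessed one figure for the barrier in electronic energy from that balance. And the position of the transition state? The forecaster reasoned that one bond formed and the other still long in a fairly exothermic reaction would put the transition state at neither end; it judged the transition state central.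

Now open the calculation. Here the level is B3LYP-D3(BJ)/def2-SVP in the gas phase, energies are told in electronic energy and a barrier is measured from the separated molecules, save where something else is named. The transition state is endo, and its reacting atoms form a ring of six atoms. The saddle point carries a single imaginary frequency of 494i cm-1, and along the path the bonds change in one stage. How high is it? The calculation gives a 16.0 kcal/mol barrier in electronic energy above the separated molecules at B3LYP-D3(BJ)/def2-SVP in the gas phase. The blind forecast of 21.0 kcal/mol for the barrier in electronic energy above the separated molecules at B3LYP-D3(BJ)/def2-SVP in the gas phase lies 5.0 kcal/mol over the calculated value.

What does each partner pay at the saddle point? The electronic distortion energy of partner B at B3LYP-D3(BJ)/def2-SVP in the gas phase, 13.1 kcal/mol, is smaller than that of partner A, 28.6 kcal/mol. Against that cost stands an electronic interaction energy of -25.8 kcal/mol between the two distorted partners at the transition state at B3LYP-D3(BJ)/def2-SVP in the gas phase. And the two ends of the step? Between them the calculation places a -35.0 kcal/mol reaction energy in electronic energy between the separate, relaxed molecules of the two sides at B3LYP-D3(BJ)/def2-SVP in the gas phase.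

Turn next to the frontier orbitals. Partner A offers the HOMO of partner A at -6.3 eV, and partner B offers the LUMO of partner B at -1.9 eV. The gap from the HOMO of partner B to the LUMO of partner A, 7.1 eV, is larger than the gap from the HOMO of partner A to the LUMO of partner B, 4.4 eV.

Now take the two forming bonds one at a time. The optimised structure has C8-C9 at 2.05 Å at the transition state. The forecast of 2.05 Å for C8-C9 is exactly the calculated value and counts as a hit. On the oxygen side of the ring sits C5-O1 at 2.13 Å. The forecast of 2.35 Å for C5-O1 is 0.22 Å longer than the calculated value. Where do these two bonds end up? They close with C8-C9 at 1.53 Å at the product end of the path and C5-O1 at 1.42 Å.

One question remains, and it concerns the look of the transition state. Bond orders are Wiberg bond orders in the IAO basis and charges are IAO charges. How much charge has crossed between the partners? Partner A has given up 0.26 e of charge at the transition state, and partner B has taken up 0.26 e of charge at the transition state. Follow the carbonyl carbon: you read 0.25 e on C9 at the reactant end of the path, then 0.14 e on C9 at the transition state. At its oxygen you read -0.35 e on O1 at the reactant end of the path, then -0.46 e on O1 at the transition state. Inside partner A the computed structure shows a C2-C6 bond order of 1.42, a C8-C2 bond order of 1.41 and a C6-C5 bond order of 1.46. The carbonyl of partner B has a C9-O1 bond order of 1.48. What about the new bonds? They stand at a C8-C9 bond order of 0.45 and a C5-O1 bond order of 0.29. C8-C9 has made 45% of its change in bond order, and C5-O1 has made 30% of its change in bond order. The two forming bonds have made 38% of their change in bond order on average, with a synchronicity of 0.80 at the transition state. The blind forecast that the transition state would be central does not hold: the transition state is early.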